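`[H]/[N:2]=[C:1](\CCN)[O:6][CH3:8]`

Start with the bond to be made, C8-N2, and the bond to be broken, C8-O6, and look for both in this reaction: `[H]/[N:2]=[C:1](\CCN)[O:6][CH3:8]>>NCC[C:1]([NH:2][CH3:8])=[O:6]`. What changes in this step is this: a carbon-nitrogen bond forms, a carbon-oxygen bond breaks, a carbon-oxygen single bond becomes a double bond and a carbon-nitrogen double bond becomes a single bond; the class of this step holds steps that start from one molecule, taken from two public data sets and computed anew, that share one pattern of such changes with it. Membership goes by the changing bonds and by which of them share an atom, not by what else the molecule bears; the largest member has 9 non-hydrogen atoms.

What are you looking at on the left? The reactant is a methyl imidate. C1 carries a double bond to N2, a single bond to O6 and a chain of two methylene groups that ends in a primary amino group. N2 bears one hydrogen, and its only other partner is C1. O6 links C1 to C8, and C8 is a methyl carbon with three hydrogens. Which atom does that methyl carbon belong to on the right? You can read it off the drawing: C8 is bonded to N2 and has lost O6 as a partner. And what of the two bonds that join O6 and N2 to C1? C1-O6 rises to a double bond, and N2-C1 drops to a single bond. Which ring do these changes call for? At the saddle point the reacting atoms C1, N2, C8 and O6 form a ring of four atoms. What have you got at the end? The product is an amide, a secondary one: O6 is now a carbonyl oxygen with C1 as its sole partner, and N2 bears a hydrogen, a methyl group and C1.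

B3LYP-D3(BJ)/def2-SVP for energies, geometries and harmonic frequencies alike, an ideal gas at 298.15 K and 1 atm; in this class one molecule passes through the saddle point, and barriers count from the minimum at the reactant end of the path. The Gibbs free energy of activation is the electronic barrier plus the changes in zero-point energy and thermal enthalpy, plus the entropy term, which is minus the temperature times the change in entropy. For this step the calculation gives 55.8 kcal/mol in electronic energy and 53.4 kcal/mol in free energy: its correction is -2.4 kcal/mol. 46 of this class's steps give a median correction of -1.9 kcal/mol; their middle four fifths span -3.6 kcal/mol to -0.4 kcal/mol; the step told here lies inside that range. With only the electronic barrier of a further step in hand: take off 1.9 kcal/mol, keep 1.7 kcal/mol as margin; at least four of five counted steps lay inside. What the median correction gives here, 53.9 kcal/mol, misses the computed 53.4 kcal/mol by 0.5 kcal/mol: inside the margin.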